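The bonds to make and break can be read off `[CH3:7][OH:1].C/[N:3]=[CH:8]/c1ccncc1>>[CH2:7]=[O:1].C[NH:3][CH2:8]c1ccncc1`: H7-C8 and H1-N3 form, H7-C7 and O1-H1 break. The step drawn here, read from left to right, is an uncatalysed transfer of two hydrogens from an alcohol to an imine. The alcohol is methanol, `[CH3:7][OH:1]`: C7 carries three hydrogens, H7 among them, and O1 carries H1. The imine, `C/[N:3]=[CH:8]/c1ccncc1`, has its double bond between N3 and C8. N3 bears a methyl group. C8 bears one hydrogen and a pyridine ring, a six-membered ring with one nitrogen, joined to C8 at the ring carbon opposite that nitrogen. C7-O1 rises to a double bond, and C8-N3 drops to a single bond. The products are formaldehyde, `[CH2:7]=[O:1]`, and the secondary amine `C[NH:3][CH2:8]c1ccncc1`, in which N3 bears the former H1, the methyl group and C8, and C8 now bears two hydrogens and the pyridine ring. On geometries from B3LYP-D3(BJ)/def2-SVP throughout: electronic energies in the gas phase, with barriers from the separated molecules. At B3LYP-D3(BJ)/def2-SVP this step's barrier is 21.0 kcal/mol, at B3LYP-D3(BJ)/def2-TZVP 26.2 kcal/mol: a move by +5.2 kcal/mol. Eight of ten of the 92 steps of its class computed alike show a move between +5.0 kcal/mol and +6.7 kcal/mol, with a median of +5.8 kcal/mol: this step lies inside that span. For a next step of this class computed alike, add the class's median to its barrier at B3LYP-D3(BJ)/def2-SVP and allow 0.9 kcal/mol either way for the barrier at B3LYP-D3(BJ)/def2-TZVP: the sum lay that near in eight of ten or more of the steps counted. Taken as it is, this step's barrier at B3LYP-D3(BJ)/def2-SVP misses the one at B3LYP-D3(BJ)/def2-TZVP by 5.2 kcal/mol; once the median is added the distance is 0.6 kcal/mol (the sum: 26.8 kcal/mol): within the allowance. This step belongs to the 92 steps counted.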